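The one new bond to be made in `CC(C)(C)[C:3]#[N+:6][CH-:9][C:7](C)=[CH2:4]>>CC(C)(C)[C:3]1=[N:6][CH:9]=[C:7](C)[CH2:4]1` is C3-C4. The step drawn here, read from left to right, is a 1,5-electrocyclisation of a C-vinyl nitrile ylide. No bond is gone on the product side: the other changes are changes of bond order. The reactant is an open chain. C3 carries a tert-butyl group and is joined to N6 by a triple bond, and N6 bears the formal positive charge. The other neighbour of N6 is C9, a carbon with one hydrogen and the formal negative charge. C9 is joined by a single bond to C7, which carries a methyl group and is joined by a double bond to C4, the methylene end of the vinyl unit. The product is an uncharged five-membered ring of four carbons and one nitrogen, with a tert-butyl group and a methyl group as its substituents. In it, C3-N6 is a double bond, C9-C7 rises to a double bond, and C7-C4 drops to a single bond. The new single bond C3-C4 joins the carbon bearing the tert-butyl group to the methylene carbon, which has two hydrogens on both sides of the step. Both levels are run on one set of geometries, from B3LYP-D3(BJ)/def2-SVP; a reaction energy is the difference between the reactant and the product, each at its lowest located minimum; the energies are electronic, in the gas phase. This step's reaction energy is -40.1 kcal/mol at B3LYP-D3(BJ)/def2-SVP and -38.3 kcal/mol at B3LYP-D3(BJ)/def2-TZVP: a shift of +1.8 kcal/mol. Over 99 counted steps of this class, the median shift is +1.2 kcal/mol, with eight of ten between +0.6 kcal/mol and +1.9 kcal/mol; among those counted, this step lies inside that span. With a further step of this class in hand, its reaction energy at B3LYP-D3(BJ)/def2-SVP plus 1.2 kcal/mol stands for the one at B3LYP-D3(BJ)/def2-TZVP, with a margin of 0.7 kcal/mol (how far that span reaches from its median); what the margin covers is the shift's spread among the counted steps, not the error of either level. This step by the rule: -40.1 kcal/mol plus 1.2 kcal/mol comes to -38.9 kcal/mol; the value computed at B3LYP-D3(BJ)/def2-TZVP is -38.3 kcal/mol; the two values lie 0.6 kcal/mol apart, inside the margin. With the geometries unchanged, a better level, ωB97M-V/def2-TZVP, gives this step a reaction energy of -48.7 kcal/mol.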